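In the reaction drawn as `[H]/N=C\C(N)[NH:6][CH:7]=O>>[H]/N=C\C(N)[N:6]=[C:7]=O.[H][H]`, H6-H7 has to form, while C7-H7 and N6-H6 have to break. The steps of one class all share one pattern of changing bonds between the same elements; in this step a hydrogen-hydrogen bond forms, a carbon-hydrogen bond breaks, a hydrogen-nitrogen bond breaks and a carbon-nitrogen single bond becomes a double bond; the members are steps that start from one molecule, taken from two public data sets and computed anew. The class takes in which changing bonds share an atom and leaves out all else in a structure; in size the members go up to 8 non-hydrogen atoms. The reactant is a formamide. Its nitrogen N6 carries the hydrogen H6, and its carbonyl carbon C7 carries the hydrogen H7 and a double bond to oxygen. N6 and C7 are neighbours, joined by a single bond as drawn, with one of the two hydrogens on each. The third bond on N6 runs to a carbon that bears one hydrogen, an amino group and an imine carbon, whose double bond ends at a nitrogen with one hydrogen. C7-H7 breaks and N6-H6 breaks in the same step, and H6-H7 forms between the two hydrogens they release. At the saddle point the reacting atoms H7, C7, N6 and H6 form a ring of four atoms. N6-C7 rises to a double bond. The step gives two molecules: an isocyanate, in which N6 bears no hydrogen and C7 stands between double bonds to N6 and to oxygen, and dihydrogen, made of H7 and H6. Both barriers count from the minimum at the reactant end of the path, at B3LYP-D3(BJ)/def2-SVP in the gas phase, with geometries and harmonic frequencies of that level; in this class one molecule passes through the saddle point. No vibration is ever at rest; what all of them keep at absolute zero is the zero-point energy, and its change enters the barrier. For this step the calculation gives 82.4 kcal/mol in electronic energy and 75.4 kcal/mol with zero-point energy: its correction is -7.0 kcal/mol. Among 50 steps of this class the correction runs from -8.1 kcal/mol to -6.3 kcal/mol in four cases of five, with -6.8 kcal/mol as its median; the step told here lies inside that range. With only the electronic barrier of a further step in hand: take off 6.8 kcal/mol, keep 1.3 kcal/mol as margin; at least four of five counted steps lay inside. Checked on this step itself: 75.6 kcal/mol from the rule, 75.4 kcal/mol from the calculation, a distance of 0.2 kcal/mol, inside the margin.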